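Student: In this rearrangement, what happens to the three-membered ring, and how do I follow it from one end to the other?

Tutor: Begin with the drawing. The reactant `C=[C:9]1[O:3][C:8]1(CC)[CH2:7]N` holds a ring of three atoms, made of C9, O3 and C8. C9 carries a methylene group outside the ring through a double bond. C8 carries two carbon substituents: an ethyl group, and C7, a methylene carbon that bears the amino group. The product `C=[C:9]([CH2:7]N)[C:8](CC)=[O:3]` has no ring. There O3 is joined to C8 alone, as a ketone oxygen, the ethyl group is still on C8, and C7 with its amino group now stands on C9.

Comparing the two drawings gives the list of changes. C9-O3 breaks, which opens the ring. C7-C8 breaks and C7-C9 forms, so the aminomethyl group moves from one ring carbon to its neighbour. C8-O3 rises to a double bond. The reacting atoms C7, C8, O3 and C9 make up a ring of four atoms at the transition state.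

That leaves several things open. Where on the path does the transition state lie? How high is it? Does C7 let go of C8 and take hold of C9 in one motion, or one after the other?

Two conventions before we walk the path: bond orders are Wiberg bond orders in the IAO basis, and the level is B3LYP-D3(BJ)/def2-SVP in the gas phase and the energies are given in electronic energy, unless something else is named; a barrier is counted from the minimum at the reactant end of the path.

The place to stop first is the top of the path, and the transition state lies at 31% of the stretch of the path in which the bonds change. Look there at how long the ring bond to oxygen is, and at what C7 has on either side. In the calculation, 31% into the stretch of the path in which the bonds change, the electronic energy at B3LYP-D3(BJ)/def2-SVP in the gas phase stands at 62.0 kcal/mol above the minimum at the reactant end of the path; C7-C9 is 2.52 Å long (bond order 0.08), C7-C8 is 1.81 Å long (0.60), C9-O3 is 2.18 Å long (0.34).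

This point is the summit, and the climb comes out as a barrier of 62.0 kcal/mol in electronic energy above the minimum at the reactant end of the path at B3LYP-D3(BJ)/def2-SVP in the gas phase. A single-point energy on the same geometries yields a barrier of 68.7 kcal/mol in electronic energy above the minimum at the reactant end of the path at ωB97M-V/def2-TZVP//B3LYP-D3(BJ)/def2-SVP in the gas phase.

Now to the question about the migrating carbon and its two partners. As for the sequence, along the path C7-C8 changes before C7-C9. The computed path also relates the ring opening to the new bond: along the path C7-C9 lags behind C9-O3.

What remains is the product end. Look there at whether C7 has reached C9, at its distance from C8, and at where the energy stands against the starting minimum. Close to the end of the stretch, 99% into the stretch of the path in which the bonds change, the electronic energy at B3LYP-D3(BJ)/def2-SVP in the gas phase stands at 6.5 kcal/mol below the minimum at the reactant end of the path; C7-C9 is 1.72 Å long (bond order 0.85), C7-C8 is 2.41 Å long (0.03), C9-O3 is 2.32 Å long (0.06).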